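In the case at hand, `CN(C)C(=O)[CH2:6][C:1](=O)[CH:8]=[N+:3]=[N-:7]>>CN(C)C(=O)[CH2:6][CH:8]=[C:1]=O.[N:3]#[N:7]`, a dimethylamide group stands on the methylene carbon C6 through its carbonyl carbon, and C6 is bonded on its other side to the ketone carbon C1, which in turn bears its oxygen and the diazo carbon C8.

The step drawn here, read from left to right, is a Wolff rearrangement.

The left side is one neutral molecule, a diazo ketone. C8 carries one hydrogen and the diazo unit, in which the inner nitrogen N3 bears a formal positive charge and the outer nitrogen N7 a formal negative charge. The right side holds two molecules. One is the ketene `CN(C)C(=O)[CH2:6][CH:8]=[C:1]=O`, in which C1 is the terminal carbon, doubly bonded to its oxygen and to C8, while C8 bears one hydrogen and C6. The other is dinitrogen, `[N:3]#[N:7]`, made up of N3 and N7. Neither product carries a formal charge as drawn. Between the two sides, one new bond appears, C6-C8, and two are gone, C6-C1 and C8-N3. C6 stands between the amide carbonyl carbon and C1 on the left, and between the amide carbonyl carbon and C8 on the right. C1-C8, drawn single on the left, rises to a double bond. N3-N7, drawn double on the left, is a triple bond on the right.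

By reaction energy is meant the difference between the separate, relaxed molecules of the two sides; the energies are electronic, in the gas phase; only the level of the energy changes: the geometries are those of B3LYP-D3(BJ)/def2-SVP.

For this step the calculation gives a reaction energy of -28.9 kcal/mol at M06-2X/def2-TZVP and of -30.2 kcal/mol at ωB97M-V/def2-TZVP; that is a shift of -1.3 kcal/mol.

For this class (110 counted steps), the shift has a median of -1.4 kcal/mol, eight of ten from -1.6 kcal/mol to -1.2 kcal/mol; among those counted, this step lies inside that span.

On a further step of the class, the reaction energy at ωB97M-V/def2-TZVP is estimated as the one at M06-2X/def2-TZVP less 1.4 kcal/mol, give or take 0.2 kcal/mol (how far the span above reaches from its median); it is the shift's spread that the margin measures: how near either level comes to the true value is another matter.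

Worked on this step, -28.9 kcal/mol less 1.4 kcal/mol makes -30.3 kcal/mol, against -30.2 kcal/mol at ωB97M-V/def2-TZVP, 0.1 kcal/mol away, inside the margin.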